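Groups on the reacting atoms, as drawn in `O=[C:2]1[CH2:7][C@H:5](c2ccc(C(F)(F)F)cc2)[O:4]1>>O=[C:2]=[CH2:7].FC(F)(F)c1ccc([CH:5]=[O:4])cc1`: C5 carries one hydrogen and an aryl ring, C7 carries two hydrogens, and C2 carries a carbonyl oxygen. The step drawn here, read from left to right, is a [2+2] cycloreversion of a beta-lactone to a ketene and a carbonyl compound.

The reactant is a four-membered lactone with one ring oxygen and three ring carbons. Going round the ring: C2 is bonded to C7, C7 to C5, C5 to O4, and O4 back to C2. C2 is therefore the lactone carbonyl carbon, and O4 is the ester oxygen, which also links to the benzylic carbon C5. C7 is the methylene between the carbonyl carbon and C5. The aryl ring on C5 has a trifluoromethyl group para to C5, and C5 is the one stereocentre as drawn. Every bond that changes lies within the lactone ring; the aryl ring and its trifluoromethyl group are the same on both sides of the arrow, and the carbonyl oxygen on C2 remains on C2.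

Two bonds break: C7-C5 and O4-C2. They are opposite edges of the ring, so the ring splits into a two-carbon piece and a carbon-oxygen piece. C7-C2 rises to a double bond, and C2 now bears two double bonds, one to C7 and one to its oxygen: this is the ketene, with C7 as its methylene end. C5-O4 rises to a double bond, and C5 now bears the aryl ring, its hydrogen and O4 as a carbonyl oxygen: this is the aldehyde, and the stereocentre at C5 is gone.

Both barriers are electronic energies in the gas phase, counted from the reactant at its lowest located minimum, on geometries from B3LYP-D3(BJ)/def2-SVP. At B3LYP-D3(BJ)/def2-SVP this step's barrier is 46.9 kcal/mol, at B3LYP-D3(BJ)/def2-TZVP 44.2 kcal/mol: a move by -2.7 kcal/mol. Over 164 steps of the class, computed alike, that change has a median of -2.8 kcal/mol; its middle eight tenths run from -3.6 kcal/mol to -2.3 kcal/mol: this step lies inside that span. The barrier at B3LYP-D3(BJ)/def2-SVP with the class's median added came within 0.8 kcal/mol of the barrier at B3LYP-D3(BJ)/def2-TZVP in eight of ten or more of these steps: allow for as much on a next step of the class. On this step itself 46.9 kcal/mol with the median added gives 44.1 kcal/mol, 0.1 kcal/mol from the 44.2 kcal/mol at B3LYP-D3(BJ)/def2-TZVP: within that allowance; with nothing added the two barriers lie 2.7 kcal/mol apart; this step is itself among the 164 steps counted. With the geometries unchanged, a better level, ωB97M-V/def2-TZVP, gives this step a barrier of 54.2 kcal/mol.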